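`[BH3-:2][NH3+:6].C1C[C:5](=[O:7])CCO1`

Two bonds have to be made, H6-O7 and H2-C5, and two have to be given up, H6-N6 and B2-H2. The partners are `[BH3-:2][NH3+:6]`, in which B2 carries a formal negative charge and N6 a formal positive one, and the cyclic ketone `C1C[C:5](=[O:7])CCO1`, a six-membered ring with one ring oxygen and the carbonyl group opposite to it. H2 sits on boron and ends on the carbonyl carbon C5. H6 sits on nitrogen and ends on the carbonyl oxygen O7. The products are `[BH2:2][NH2:6]`, drawn free of formal charges, and the alcohol `C1C[CH:5]([OH:7])CCO1`. The carbonyl bond C5-O7 drops to a single bond in the same step.

The drawn structures leave several things open. Does the transfer of the two hydrogen atoms run through one stage or through an intermediate? Where on the path does the transition state lie? How high is it? How does the bond that H6 gives up compare at the top with the bond that it makes?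

Two conventions come in at this point: charges are IAO charges and bond orders are Wiberg bond orders in the IAO basis, and energies are given in electronic energy at B3LYP-D3(BJ)/def2-SVP in the gas phase, unless something else is named, and a barrier is counted from the complex of the two partners. The place to look at near the reactant end is the pair of contacts between the partners, H6 to O7 and H2 to C5, beside the two bonds that still hold these hydrogen atoms. 1% into the stretch of the path in which the bonds change, the electronic energy at B3LYP-D3(BJ)/def2-SVP in the gas phase stands at 6.1 kcal/mol above the complex of the two partners; H6-O7 is 1.65 Å long (bond order 0.11), H2-C5 is 2.04 Å long (0.06), H6-N6 is 1.04 Å long (0.79), B2-H2 is 1.22 Å long (0.90).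

As for the form of the profile, the path has a single stage. The search for its top ends quickly: the transition state lies at 31% of the stretch of the path in which the bonds change, and judged by how far the bond changes have come, the transition state is early. The climb to this top comes out as a 13.0 kcal/mol barrier in electronic energy above the complex of the two partners at B3LYP-D3(BJ)/def2-SVP in the gas phase. A single-point energy on the same geometries yields a 15.6 kcal/mol barrier in electronic energy above the complex of the two partners at ωB97M-V/def2-TZVP//B3LYP-D3(BJ)/def2-SVP in the gas phase.

The hydrogen atom H6 is held between two heteroatoms at the top, and the question is how its two bonds share it there. By the computed bond orders, H6-O7 and H6-N6 are about equally far along at the transition state. How far each bond must travel along the path for its midpoint can be asked bond by bond. For the hydrogen atom that leaves boron, B2-H2 reaches half of its change at 33% of the stretch of the path in which the bonds change, and H2-C5 reaches half of its change at 33% of that stretch. For the hydrogen atom that leaves nitrogen, H6-N6 reaches half of its change at 36% of that stretch, and H6-O7 reaches half of its change at 35% of that stretch.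

What remains is the product end. There the things to inspect are the alcohol's two bonds to hydrogen, at O7 and at C5, and the distances that separate H6 and H2 from the nitrogen and boron atoms they came from. 98% into the stretch of the path in which the bonds change, the electronic energy at B3LYP-D3(BJ)/def2-SVP in the gas phase stands at 8.0 kcal/mol below the complex of the two partners; H6-O7 is 0.97 Å long (bond order 0.83), H2-C5 is 1.11 Å long (0.88), H6-N6 is 2.11 Å long (0.05), B2-H2 is 2.03 Å long (0.05).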